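The bonds you have to make and break all stand in this scheme: `C=CC[N+:9](=[CH2:4])[O-:3].C1CC1[C:1]#[CH:8]>>C=CC[N:9]1[CH2:4][C:1](C2CC2)=[CH:8][O:3]1`. Which bonds form? Two of them: C4-C1 and O3-C8. Which bonds break outright? None as drawn. Instead, C4-N9 drops to a single bond and C1-C8 drops to a double bond, while N9-O3 is drawn as a single bond on both sides of the arrow.

Now look at the partners one at a time. On the left you have `C=CC[N+:9](=[CH2:4])[O-:3]`, a nitrone: N9 carries a positive formal charge, O3 carries a negative one, C4 is a methylene end joined to N9 by a double bond, and an allyl group stands on N9. The other partner is `[CH:8]#[C:1]C1CC1`, a terminal alkyne: C1 carries the cyclopropyl group and C8 carries the hydrogen. Which end of the alkyne goes where? Read the product, `C=CC[N:9]1[CH2:4][C:1](C2CC2)=[CH:8][O:3]1`: C4 is bonded to C1, and C8 is bonded to O3. So the methylene carbon ends up on the alkyne carbon that bears the cyclopropyl group, and the oxygen ends up on the alkyne carbon that bears the hydrogen.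

Follow the ring round in that product: N9, C4, C1, C8, O3, and back to N9. That makes a ring of five atoms, with a double bond between C1 and C8. What stays untouched? The allyl group keeps its carbon-carbon double bond, and the cyclopropyl ring stays closed. The formal charges of the nitrone are gone in the product, where N9 and O3 are both neutral.

All of this happens in one step, and at its transition state the reacting atoms form a ring of five atoms. How high is the barrier of this step?

Each number in a solvent rests on single points at the gas-phase geometries, in electronic energy at B3LYP-D3(BJ)/def2-SVP, and is set against the gas phase; the barrier is counted from the complex of the two partners; up to 0.5 kcal/mol counts as about the same. The calculation finds a barrier of 16.1 kcal/mol in the gas phase. The conductor-like model raises the barrier by 1.5 kcal/mol in acetonitrile and raises it by 0.8 kcal/mol in toluene. SMD raises the barrier by 0.9 kcal/mol in acetonitrile and raises it by 0.4 kcal/mol in toluene: the second counts as about the same as in the gas phase. The two continuum models part most for acetonitrile: SMD gives a barrier 0.6 kcal/mol lower than the conductor-like model. The charges are IAO charges. The labelled atoms are O3, N9 and C4 of the nitrone and C1 and C8 of the alkyne, and at them C4-C1 and O3-C8 form, C4-N9 drops to a single bond and C1-C8 drops to a double bond, with N9-O3 drawn single on both sides. The labelled atoms bear 0.27 e less charge, whatever its sign, at the transition state than at the reactant end of the path. Of every 100 steps computed alike whose labelled atoms bear over 0.10 e less charge, signs aside, at the transition state, acetonitrile in the conductor-like model lowers the barrier in 31, leaves it about the same in 36 and raises it in 33: this step is one of the 33 with the higher barrier; in SMD acetonitrile raises this step's barrier.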